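The bonds to track in `C=[C:2]1[O:7][C:8](=O)[C@@:4]1(C)COC(C)=O>>C=[C:2]=[O:7].CC(=O)OC[C:4](C)=[C:8]=O` are C4-C2, C8-O7, C4-C8 and O7-C2.

As drawn, from left to right, this step is a [2+2] cycloreversion of a 4-alkylidene beta-lactone to two ketenes.

Start with the reactant, `C=[C:2]1[O:7][C:8](=O)[C@@:4]1(C)COC(C)=O`. It has a four-membered ring, and walking round it: C2 is bonded to O7, O7 to C8, C8 to C4, and C4 back to C2. O7 is the one oxygen in the ring. Outside the ring, C2 carries a methylene end through a double bond, and it bears no hydrogen. C8 is a carbonyl carbon, with its oxygen outside the ring, and O7 on C8 makes this a cyclic ester. C4 is the stereocentre and also bears no hydrogen: its two substituents outside the ring are a methyl group and a methylene carbon whose oxygen belongs to an acetate ester. No bond of that acetate side chain is among the ones to track.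

Now the changes. C4-C2 breaks and C8-O7 breaks, and these are opposite edges of the ring. The other two edges stay: C4-C8 rises to a double bond and O7-C2 rises to a double bond. The ring is gone and there are two molecules.

One is the parent ketene `C=[C:2]=[O:7]`, where C2 now bears double bonds to its methylene carbon and to O7. The other is the ketene `CC(=O)OC[C:4](C)=[C:8]=O`, where C8 now bears double bonds to C4 and to its carbonyl oxygen. C4 carries no stereo mark in this drawing. It still bears the methyl group and the methylene carbon with the acetate ester.

B3LYP-D3(BJ)/def2-SVP, gas phase, for energies, geometries and harmonic frequencies alike; in this class one molecule passes through the saddle point, and both barriers count from the reactant at its lowest located minimum.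

The energy that vibrations keep at absolute zero, the zero-point energy, differs between starting point and saddle point: that difference is added.

A correction of -2.6 kcal/mol leads from 45.6 kcal/mol in electronic energy to 43.0 kcal/mol with zero-point energy.

55 reactions counted for the class: a median correction of -2.8 kcal/mol, four in five between -3.1 kcal/mol and -2.6 kcal/mol.

Taking 2.8 kcal/mol off the electronic barrier of each of these reactions gave the one with zero-point energy to within 0.3 kcal/mol in at least four cases in five: the margin to keep.

45.6 kcal/mol less 2.8 kcal/mol leaves 42.8 kcal/mol; computed: 43.0 kcal/mol; the gap, 0.2 kcal/mol, lies inside the margin.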